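`C/[CH:3]=[S+:2]/[O-:6].CC(C)C(=O)[CH:1]=[CH2:5]`

A methyl group and one hydrogen sit on C3, the carbon end of the sulfine. C3 is doubly bonded to S2, which carries a formal positive charge and is joined to O6, which carries a formal negative charge. In the other partner, C1 bears one hydrogen and the acyl group, a carbonyl with an isopropyl group on it, so the carbonyl carbon stands next to C1. C5 is the unsubstituted methylene end of the double bond. The reaction as drawn is `C/[CH:3]=[S+:2]/[O-:6].CC(C)C(=O)[CH:1]=[CH2:5]>>CC(C)C(=O)[C@H:1]1[O:6][S:2][C@H:3](C)[CH2:5]1`. The step drawn here, read from left to right, is a 1,3-dipolar cycloaddition of a sulfine (a thiocarbonyl oxide) to an alkene.

Two bonds form, C3-C5 and O6-C1, and a ring of five atoms closes. Walking round that ring in the drawn product, O6 lies between C1 and S2, S2 between O6 and C3, and C5 between C3 and C1. The methyl group stays on C3 and the acyl group on C1, both drawn as stereocentres. C3-S2 drops to a single bond, and C5-C1 drops to a single bond. The product is drawn without formal charges. The calculation describes the transition state as exo, with the carbonyl group s-cis to the C5-C1 double bond and the reacting atoms in a ring of five atoms.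

In what follows, the level is B3LYP-D3(BJ)/def2-SVP in the gas phase and the energies are given in electronic energy, unless something else is named; a barrier is counted from the complex of the two partners. Likewise, the bond orders are of Wiberg's kind, in the IAO basis. Where does the transition state lie? The transition state lies at 41% of the stretch of the path in which the bonds change. How far have the bond changes come there? Judged by how far the bond changes have come, the transition state is early. How high is this saddle point? The calculation gives a 13.9 kcal/mol barrier in electronic energy above the complex of the two partners at B3LYP-D3(BJ)/def2-SVP in the gas phase, and the same saddle point carries a 21.7 kcal/mol barrier in electronic energy above the complex of the two partners at ωB97M-V/def2-TZVP//B3LYP-D3(BJ)/def2-SVP in the gas phase.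

How many stages does the path have? The path runs in one stage. Do C3-C5 and O6-C1 change together or one after the other? Along the path C3-C5 changes before O6-C1. The atoms to look at next are C5 and O6, one in each new bond. 49% into the stretch of the path in which the bonds change, the electronic energy at B3LYP-D3(BJ)/def2-SVP in the gas phase stands at 12.6 kcal/mol above the complex of the two partners; C3-C5 is 1.92 Å long (bond order 0.63), O6-C1 is 2.27 Å long (0.34). The pair to look at now is O6 and C1. 100% into that stretch the energy stands at -23.8 kcal/mol; C3-C5 is 1.54 Å long (bond order 0.99), O6-C1 is 1.58 Å long (0.87). The point at 100% of that stretch is not the path's end: its energy stands 9.9 kcal/mol above the minimum at the product end of the path. The step has a reaction energy in electronic energy between the minima at the two ends of the path at B3LYP-D3(BJ)/def2-SVP in the gas phase that comes to -33.7 kcal/mol. A basis as small as def2-SVP describes oxidised sulfur poorly. For steps of this kind the more reliable ωB97M-V/def2-TZVP puts the reaction energy about 4 kcal/mol higher than B3LYP-D3(BJ)/def2-SVP does, which would make it about -30 kcal/mol for this step.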